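Question: which numbers can be quoted as "the barrier" of one saddle point, and how do they stand to one another?

Two bonds have to be made in `O=[C:1]=[C:3](F)F.CO[C:6]#[CH:9]>>CO[C:6]1=[CH:9][C:1](=O)[C:3]1(F)F`: C3-C6 and C1-C9. None is broken as drawn. C3-C1 drops to a single bond, and C9-C6, drawn triple in the alkyne, stands double in the product. C1 keeps its oxygen, C3 keeps both fluorines, C6 keeps the methoxy group and C9 keeps its hydrogen. The product is a four-membered ring that carries a carbonyl group, two fluorines and a methoxy group. As drawn, from left to right, this step is a [2+2] cycloaddition of a ketene with an alkyne to a cyclobutenone.

Two molecules become one here. How high does the saddle point stand above the separated pair? Does that height stay put once zero-point energy is counted? Which way do enthalpy and free energy move it? What does the treatment of low modes do, and what does the standard state do?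

The level is ωB97M-V/def2-TZVP//B3LYP-D3(BJ)/def2-SVP in the gas phase and the energies are given in electronic energy, unless something else is named; a barrier is counted from the separated molecules. The calculation finds a barrier in electronic energy above the separated molecules at ωB97M-V/def2-TZVP//B3LYP-D3(BJ)/def2-SVP in the gas phase that comes to 2.9 kcal/mol.

Zero-point energy comes next, and with it the step has a barrier in electronic energy with zero-point energy above the separated molecules at ωB97M-V/def2-TZVP//B3LYP-D3(BJ)/def2-SVP in the gas phase that comes to 3.5 kcal/mol. Going from electronic energy to electronic energy with zero-point energy at B3LYP-D3(BJ)/def2-SVP in the gas phase moves the barrier, counted from the separated molecules, by 0.6 kcal/mol, which counts as about the same.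

Enthalpy is the following kind of energy, for which the computed step shows a barrier in enthalpy above the separated molecules at ωB97M-V/def2-TZVP//B3LYP-D3(BJ)/def2-SVP in the gas phase that comes to 3.2 kcal/mol. Going from electronic energy to enthalpy at B3LYP-D3(BJ)/def2-SVP in the gas phase moves the barrier, counted from the separated molecules, by 0.3 kcal/mol, which counts as about the same.

Free energy is the next kind, and its harmonic form yields a barrier in free energy (harmonic, 1 atm) above the separated molecules at ωB97M-V/def2-TZVP//B3LYP-D3(BJ)/def2-SVP in the gas phase that comes to 14.4 kcal/mol. Going from electronic energy to free energy (harmonic, 1 atm) at B3LYP-D3(BJ)/def2-SVP in the gas phase raises the barrier, counted from the separated molecules, by 11.5 kcal/mol.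

The treatment of low modes after Grimme gives a barrier in free energy (low modes after Grimme, 1 atm) above the separated molecules at ωB97M-V/def2-TZVP//B3LYP-D3(BJ)/def2-SVP in the gas phase that comes to 15.3 kcal/mol. Going from electronic energy to free energy (low modes after Grimme, 1 atm) at B3LYP-D3(BJ)/def2-SVP in the gas phase raises the barrier, counted from the separated molecules, by 12.4 kcal/mol.

The standard state of a free energy for dissolved molecules is the fixed concentration to which each species is referred, in place of a fixed pressure.

On this footing, the harmonic treatment has a barrier in free energy (harmonic, 1 M) above the separated molecules at ωB97M-V/def2-TZVP//B3LYP-D3(BJ)/def2-SVP in the gas phase that comes to 12.5 kcal/mol. Going from electronic energy to free energy (harmonic, 1 M) at B3LYP-D3(BJ)/def2-SVP in the gas phase raises the barrier, counted from the separated molecules, by 9.6 kcal/mol.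

The low modes after Grimme, on the same footing, give a barrier in free energy (low modes after Grimme, 1 M) above the separated molecules at ωB97M-V/def2-TZVP//B3LYP-D3(BJ)/def2-SVP in the gas phase that comes to 13.4 kcal/mol. Going from electronic energy to free energy (low modes after Grimme, 1 M) at B3LYP-D3(BJ)/def2-SVP in the gas phase raises the barrier, counted from the separated molecules, by 10.5 kcal/mol.

Where does the step lead?

The step has a reaction energy of -81.2 kcal/mol in electronic energy between the minima at the two ends of the path at B3LYP-D3(BJ)/def2-SVP in the gas phase.

The path shows a reaction energy of -82.7 kcal/mol in electronic energy between the minima at the two ends of the path at ωB97M-V/def2-TZVP//B3LYP-D3(BJ)/def2-SVP in the gas phase.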